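At the reactant end of the path, the two molecules are the nitrone `C/[N+:2]([O-:9])=[CH:7]/C#N` and the imine `CS(=O)(=O)/[N:5]=[CH:6]/C`, and the step as drawn is `C/[N+:2]([O-:9])=[CH:7]/C#N.CS(=O)(=O)/[N:5]=[CH:6]/C>>CS(=O)(=O)[N:5]1[C@@H:7](C#N)[N:2](C)[O:9][C@H:6]1C`. As drawn, from left to right, this step is a 1,3-dipolar cycloaddition of a nitrone to an imine. In the nitrone, N2 carries a methyl group and the formal positive charge, and O9, bonded to N2, carries the formal negative charge. C7 is double-bonded to N2 and bears the cyano group and a hydrogen. In the imine, N5 carries the methylsulfonyl group and is double-bonded to C6, which bears a methyl group and a hydrogen. Each molecule offers two atoms for new bonds: C7 and O9 on the nitrone, N5 and C6 on the imine. Two bonds form, C7-N5 and O9-C6. C7-N2 drops to a single bond, and N5-C6 drops to a single bond. The drawn product is a five-membered ring in which N5 is joined to C7, C7 to N2, N2 to O9, O9 to C6 and C6 back to N5. N2 and O9 carry no formal charge there, N2 keeps its methyl group, and N5 keeps its methylsulfonyl group. C6 and C7 are both ring carbons with one hydrogen each, and the cyano group stays on C7. The transition state of this path is endo. The bond orders are of Wiberg's kind, in the IAO basis. Barriers are counted from the complex of the two partners; unless something else is named they are given in electronic energy, in the gas phase, at B3LYP-D3(BJ)/def2-SVP. The path runs in one stage. At what distances do C7 and N5 stand, and O9 and C6, near the start of the stretch in which the bonds change? At 3% of the stretch of the path in which the bonds change the electronic energy at B3LYP-D3(BJ)/def2-SVP in the gas phase is 3.9 kcal/mol above the complex of the two partners, with C7-N5 at 2.70 Å (bond order 0.04), O9-C6 at 2.36 Å (0.10). Attention stays on the same two pairs, C7 with N5 and O9 with C6. At 49% of that stretch the energy is 15.3 kcal/mol, with C7-N5 at 2.24 Å (bond order 0.22), O9-C6 at 1.86 Å (0.44). The point at 49% of that stretch is not the path's end: its energy stands 20.3 kcal/mol above the minimum at the product end of the path. The calculation gives a reaction energy in electronic energy between the minima at the two ends of the path at B3LYP-D3(BJ)/def2-SVP in the gas phase that comes to -5.0 kcal/mol. Where does the transition state lie? The transition state lies at 59% of the stretch of the path in which the bonds change. How far have the two forming bonds changed at that point? The two forming bonds have made 48% of their change in bond order at the transition state, on average: by that measure (under 40% early, over 60% late) it is central; where it lies on the way, in per cent of the stretch, is another measure. How high does the transition state stand? The climb comes out as a 16.5 kcal/mol barrier in electronic energy above the complex of the two partners at B3LYP-D3(BJ)/def2-SVP in the gas phase, next to a 16.0 kcal/mol barrier in electronic energy above the complex of the two partners at ωB97M-V/def2-TZVP//B3LYP-D3(BJ)/def2-SVP in the gas phase.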